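Which bonds have to be made and broken in `F[c:1]1cnc[c:8]([N:4]=[N+:5]=[N-:6])[n:9]1>>F[c:1]1cnc[c:8]2[n:4][n:5][n:6][n:9]21`? Read the labels and you find one bond to make, N9-N6, and none to break. What does the reactant `[N-:6]=[N+:5]=[N:4][c:8]1cnc[c:1](F)[n:9]1` offer you? A six-membered ring with two nitrogens in it, fluorine on C1, and on C8 a chain of three nitrogens, N4, N5 and N6. N9 is the ring atom bonded to both C1 and C8. N6 is the end of the chain, so the new bond closes a ring through C8, N4, N5, N6 and N9. Now look at the product `Fc1cncc2nnnn12`: you see a five-membered ring fused to the six-membered one.

As drawn, from left to right, this step is an azide-tetrazole ring closure.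

The saddle point between these two structures and the minima on both sides were optimised at B3LYP-D3(BJ)/def2-SVP. Every other level you meet in this case is a single point on those same geometries. So what is open? How high is the barrier to closing N9-N6? How far does that number differ from level to level? And what reaction energy stands beside each barrier?

Before any energy, note the setting, unless another is named: electronic energy, B3LYP-D3(BJ)/def2-SVP, the gas phase, with a barrier measured from the reactant at its lowest located minimum. The calculation starts you off with a barrier of 26.1 kcal/mol above the reactant at its lowest located minimum, in electronic energy at B3LYP-D3(BJ)/def2-SVP in the gas phase. What do you get with the same functional on another basis set? There you have a barrier of 25.7 kcal/mol above the reactant at its lowest located minimum, in electronic energy at B3LYP-D3(BJ)/def2-TZVP//B3LYP-D3(BJ)/def2-SVP in the gas phase. Now keep the first basis set and change the functional, and on the same geometries you find a barrier of 25.9 kcal/mol above the reactant at its lowest located minimum, in electronic energy at PBE0-D3(BJ)/def2-SVP//B3LYP-D3(BJ)/def2-SVP in the gas phase. A third functional on that basis set yields a barrier of 27.2 kcal/mol above the reactant at its lowest located minimum, in electronic energy at ωB97X-D/def2-SVP//B3LYP-D3(BJ)/def2-SVP in the gas phase.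

Now the other end of the path, in the same order of levels. You begin with a reaction energy of 12.5 kcal/mol between the reactant and the product, each at its lowest located minimum, in electronic energy at B3LYP-D3(BJ)/def2-SVP in the gas phase. The second basis set brings a reaction energy of 12.6 kcal/mol between the reactant and the product, each at its lowest located minimum, in electronic energy at B3LYP-D3(BJ)/def2-TZVP//B3LYP-D3(BJ)/def2-SVP in the gas phase. The second functional brings a reaction energy of 8.3 kcal/mol between the reactant and the product, each at its lowest located minimum, in electronic energy at PBE0-D3(BJ)/def2-SVP//B3LYP-D3(BJ)/def2-SVP in the gas phase. The third brings a reaction energy of 8.7 kcal/mol between the reactant and the product, each at its lowest located minimum, in electronic energy at ωB97X-D/def2-SVP//B3LYP-D3(BJ)/def2-SVP in the gas phase.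

Now set the barriers beside the one from the geometry's own level. Take the basis set first: going from B3LYP-D3(BJ)/def2-SVP to B3LYP-D3(BJ)/def2-TZVP//B3LYP-D3(BJ)/def2-SVP, in electronic energy in the gas phase, moves the barrier, counted from the reactant at its lowest located minimum, by 0.4 kcal/mol: the two values count as about the same. And the second functional? Going from B3LYP-D3(BJ)/def2-SVP to PBE0-D3(BJ)/def2-SVP//B3LYP-D3(BJ)/def2-SVP, in electronic energy in the gas phase, moves the barrier, counted from the reactant at its lowest located minimum, by 0.2 kcal/mol: the two values count as about the same.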